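`c1ccc(O/[CH:8]=[CH:7]/[CH:6]=[CH2:2])cc1.CC(=O)[C:3]#[CH:9]`

Note to self: start from the ring of six reacting atoms at the saddle point, C2, C6, C7, C8, C3 and C9, in `c1ccc(O/[CH:8]=[CH:7]/[CH:6]=[CH2:2])cc1.CC(=O)[C:3]#[CH:9]>>CC(=O)[C:3]1=[CH:9][CH2:2][CH:6]=[CH:7][C@H:8]1Oc1ccccc1`. The step drawn here, read from left to right, is a Diels-Alder reaction with an alkyne as the dienophile. Turning an acyl group about its bond to the alkyne carbon can give more than one saddle point, and only one of them is given here, so its barrier is not shown to be the lowest; in a check of twelve reactions of ester and ketone alkynes (b3lyp-d3bj with def2-svp, three starts each, one group turned) two or three were found, the next about as high as the lowest on ten.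

Now the partners. The diene is `c1ccc(O/[CH:8]=[CH:7]/[CH:6]=[CH2:2])cc1`, a chain of four carbons. C2 is a methylene end, double-bonded to C6; a single bond joins C6 to C7; C7 is double-bonded to C8, drawn E. C8 carries one hydrogen and the oxygen of a phenoxy group. The alkyne is `CC(=O)[C:3]#[CH:9]`, with a triple bond between C3 and C9. It is a terminal alkyne: C9 carries a hydrogen and C3 carries an acetyl group.

The pairing is the thing to remember. C2-C9 forms, linking the methylene end of the diene to the hydrogen-bearing alkyne carbon. C8-C3 forms, linking the phenoxy-bearing carbon to the acetyl-bearing carbon. Inside the diene, C2-C6 drops to a single bond, C7-C8 drops to a single bond, and C6-C7 rises to a double bond. In the alkyne, C9-C3 drops to a double bond.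

The product `CC(=O)[C:3]1=[CH:9][CH2:2][CH:6]=[CH:7][C@H:8]1Oc1ccccc1` has a new six-membered carbon ring. C2 is now a ring methylene between C9 and C6. C8 is now a stereocentre, drawn with one configuration, and bears its hydrogen and the phenoxy group right next to the acetyl-bearing C3.

One level throughout, B3LYP-D3(BJ)/def2-SVP, gas phase, geometries and harmonic frequencies included; in this class two molecules meet at the saddle point; each barrier is taken from the separated molecules. No vibration is ever at rest; what all of them keep at absolute zero is the zero-point energy, and its change enters the barrier. For this step the calculation gives 7.5 kcal/mol in electronic energy and 8.8 kcal/mol with zero-point energy: its correction is +1.3 kcal/mol. Among 377 steps of this class the correction runs from +0.8 kcal/mol to +1.5 kcal/mol in four cases of five, with +1.1 kcal/mol as its median; the step told here lies inside that range. Add 1.1 kcal/mol to a further step's electronic barrier to estimate its barrier with zero-point energy; of the class's counted steps at least four in five lay within the margin, 0.4 kcal/mol. Here: 8.6 kcal/mol by the sum, 8.8 kcal/mol by the calculation: 0.2 kcal/mol apart, inside the margin. This step's electronic barrier is better taken from ωB97M-V/def2-TZVP, which on the same geometries gives 15.6 kcal/mol.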